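The reactant is an allyl aryl ether: a benzene ring that bears a primary amide group and, meta to it, an allyloxy group. The product is a cyclohexadienone that carries the allyl group on the ring carbon next to the new carbonyl group.

`NC(=O)c1c[c:6]([O:11][CH2:9][CH:8]=[CH2:7])[cH:2][cH:3][cH:5]1>>NC(=O)C1=C[C:6](=[O:11])[C@H:2]([CH2:7][CH:8]=[CH2:9])[CH:3]=[CH:5]1`

One bond forms, C2-C7, and one bond breaks, O11-C9.

Bond by bond, the Wiberg order (IAO basis, at B3LYP-D3(BJ)/def2-SVP) at the reactant end of the path, then at the transition state, then at the product end: C2-C7 0.00, 0.35, 0.94; O11-C9 0.94, 0.24, 0.00; C6-O11 1.06, 1.47, 1.78; C9-C8 1.02, 1.55, 1.97; C2-C6 1.37, 1.17, 0.96; C8-C7 1.97, 1.42, 1.03; C2-C3 1.42, 1.27, 1.03; C3-C5 1.46, 1.58, 1.81.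

O11-C9 joins the ether oxygen to the methylene carbon of the allyl group, and C2-C7 joins a ring carbon beside the oxygen-bearing carbon to the terminal alkene carbon. In the calculation, among the bonds that form or break the one furthest along at the transition state is O11-C9, which breaks, at 75% of its change in bond order; the one least far along is C2-C7, which forms, at 37%.

A synchronicity of 1 would mean that the bonds that form or break (C2-C7 and O11-C9) have all gone through the same share of their change in bond order at the transition state; it is 0.66, and the bonds that only change their order are not counted in it.

In the mode that belongs to the single imaginary frequency of 344i cm-1 at the transition state, C2-C7 has the largest share of the stretching of the two forming and breaking bonds: 58%.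

Again reactant end, transition state, product end of the path: the labelled atoms' IAO charges, at B3LYP-D3(BJ)/def2-SVP, in e: C2 -0.19, -0.16, -0.16; C6 0.20, 0.28, 0.35; O11 -0.33, -0.46, -0.42; C9 -0.04, -0.16, -0.29; C8 -0.14, -0.16, -0.12; C7 -0.28, -0.20, -0.22; C3 -0.12, -0.13, -0.10; C5 -0.14, -0.14, -0.15.

O11 is the ether oxygen of the reactant and the carbonyl oxygen of the product; C9 is the methylene carbon bonded to it, which ends as the terminal alkene carbon of the allyl group. By the computed charges, among the labelled atoms O11 and C9 have become more negative on the way to the transition state, by 0.13 e and 0.12 e, more than any other.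

Added up over the changing bonds that end at one atom, the Wiberg orders at the reactant end of the path, at the transition state and at the product end come to: O11 (O11-C9 and C6-O11): 2.00, 1.71, 1.78, at the transition state neither lowest nor highest by as much as 0.10; C9 (O11-C9 and C9-C8): 1.96, 1.79, 1.97, lowest at the transition state.

For the passage of the allyl group from the oxygen atom to the ring carbon through the boat-shaped transition state, the calculation gives a barrier of 45.3 kcal/mol in electronic energy above the reactant at its lowest located minimum at ωB97M-V/def2-TZVP//B3LYP-D3(BJ)/def2-SVP in the gas phase.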